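The 3-methoxyphenyl member: `COc1cccc([C-:7]([CH:2]=[CH2:4])[N+:8](C)=[CH2:6])c1>>COc1cccc([C:7]2=[CH:2][CH2:4][CH2:6][N:8]2C)c1`. The 2-fluorophenyl member: `C[N+:8]([C-:7](c1ccccc1F)[CH:2]=[CH2:4])=[CH2:6]>>C[N:8]1[C:7](c2ccccc2F)=[CH:2][CH2:4][CH2:6]1`. The two reactions drawn here belong to one class: read from left to right, each is a 1,5-electrocyclisation of a C-vinyl azomethine ylide.

Same in both: the reactant holds an open chain of five atoms, C4, C2, C7, N8, C6. C7 carries the formal negative charge and N8 the formal positive charge. C2-C4 is the vinyl double bond on C7, with C4 as its methylene end, and N8-C6 is a double bond to a second methylene end, C6. N8 also holds a methyl group. The two ends of the chain join: C6-C4 forms, the one new bond in the drawing, and no bond breaks. C2-C4 drops to a single bond, N8-C6 drops to a single bond, and C7-C2 rises to a double bond.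

What differs is the aryl ring on C7. The 3-methoxyphenyl member has a methoxy group on that ring, meta to the ring carbon bonded to C7; the 2-fluorophenyl member has a fluorine, ortho to that carbon. The changed group therefore stands on C7, an end of C7-C2, next to C2 and N8, and two bonds from either end of C6-C4. Each product is a neutral five-membered ring of N8, C7, C2, C4 and C6, with the methyl group on N8, the aryl ring on C7, and C7-C2 as the ring's double bond.

Every barrier below is an electronic energy at B3LYP-D3(BJ)/def2-SVP; at 1.0 kcal/mol or less a gap counts as too close to call; a barrier means, for both members, the height above the reactant at its lowest located minimum; both media use one set of geometries, optimised in the gas phase. The 3-methoxyphenyl member's barrier stands at 10.7 kcal/mol and the 2-fluorophenyl member's at 12.0 kcal/mol in the gas phase: the two lie 1.3 kcal/mol apart, and the 3-methoxyphenyl member has the lower barrier. The 3-methoxyphenyl member comes to a barrier of 10.6 kcal/mol in a conductor-like polarizable continuum model of toluene, the 2-fluorophenyl member to one of 11.9 kcal/mol, a gap of 1.3 kcal/mol with the 3-methoxyphenyl member as the lower. Between the gas phase and the conductor-like model of toluene the two barriers move by -0.1 kcal/mol (the 3-methoxyphenyl member) and -0.1 kcal/mol (the 2-fluorophenyl member); the gap, the 2-fluorophenyl member's barrier less the 3-methoxyphenyl member's, stays at +1.3 kcal/mol: unchanged to the tenth. Taking the counted pairs of the class together, 141 pairs of 99 reactions, a single barrier moves by a median of 0.2 kcal/mol, the gap of a pair by a median of 0.2 kcal/mol, signs left aside; eight of ten gaps stay within 0.5 kcal/mol; among the 72 pairs with a called gap in the gas phase the order is the same in the conductor-like model of toluene for 62, the other way round for none and too close to call for 10; this pair is among those counted. As for a further pair of this class, the estimate of the gap in the conductor-like model of toluene is the gap in the gas phase, to within 0.5 kcal/mol in eight cases of ten; the barriers themselves move no further in this class: 0.2 kcal/mol in the median against 0.2 kcal/mol; these numbers are on the change of medium alone, not on how true the continuum model is. This pair's gap moves by 0.0 kcal/mol, within the allowance of 0.5 kcal/mol; the pair's order holds: the 3-methoxyphenyl member has the lower barrier in the gas phase and in the conductor-like model of toluene.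

How often such an estimate holds was counted on some computed cases of the class; for further cases it may hold less often.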